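The question is how high the barrier of the step `o1[cH:2][cH:6][cH:1][cH:3]1.C1CC1[C:5](C1CC1)=[S:9]>>C1CC1[C:5]1(C2CC2)[C@H:2]2O[C@H:3]([CH:1]=[CH:6]2)[S:9]1` stands, and how far that number differs from level to level when the saddle point and the minima stay those of a single optimisation.

C5 carries two cyclopropyl groups and is double-bonded to S9. C2 and C3 each carry one hydrogen and are the two ring carbons bonded to the oxygen of the five-membered ring, and the ring runs on from C2 through C6 and C1 to C3. Two bonds form, C2-C5 and C3-S9. C5-S9 drops to a single bond, C6-C1 rises to a double bond, and C2-C6 and C1-C3 drop to single bonds. As drawn, from left to right, this step is a hetero-Diels-Alder reaction of a diene with a thiocarbonyl compound.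

The saddle point and the minima on both sides were optimised at B3LYP-D3(BJ)/def2-SVP, and every other level here is a single point on those structures. Two things are open: how high does the saddle point stand above the two molecules, and where does the product lie relative to them?

Unless something else is named, an energy here is an electronic energy at B3LYP-D3(BJ)/def2-SVP in the gas phase and a barrier is counted from the separated molecules. The optimised path has a barrier of 13.8 kcal/mol in electronic energy above the separated molecules at B3LYP-D3(BJ)/def2-SVP in the gas phase. For the two sides of the step, the calculation has a reaction energy of -0.2 kcal/mol in electronic energy between the separate, relaxed molecules of the two sides at B3LYP-D3(BJ)/def2-SVP in the gas phase.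

With the dispersion term left off, the step has a barrier of 24.5 kcal/mol in electronic energy above the separated molecules at B3LYP/def2-SVP//B3LYP-D3(BJ)/def2-SVP in the gas phase. Its two sides stand at a reaction energy of 11.2 kcal/mol in electronic energy between the separate, relaxed molecules of the two sides at B3LYP/def2-SVP//B3LYP-D3(BJ)/def2-SVP in the gas phase. At B3LYP-D3(BJ)/def2-SVP, in electronic energy, the D3(BJ) dispersion term lowers the barrier, counted from the separated molecules, by 10.7 kcal/mol.

What does a change of basis set alone do? The computed step has a barrier of 14.5 kcal/mol in electronic energy above the separated molecules at B3LYP-D3(BJ)/6-31G(d)//B3LYP-D3(BJ)/def2-SVP in the gas phase. Its two sides stand at a reaction energy of 0.1 kcal/mol in electronic energy between the separate, relaxed molecules of the two sides at B3LYP-D3(BJ)/6-31G(d)//B3LYP-D3(BJ)/def2-SVP in the gas phase. Set against B3LYP-D3(BJ)/def2-SVP, B3LYP-D3(BJ)/6-31G(d)//B3LYP-D3(BJ)/def2-SVP moves the barrier, counted from the separated molecules, by 0.7 kcal/mol: the two values count as about the same; both barriers are in electronic energy in the gas phase.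

Three levels remain, each with another functional and another basis set. Single points at the first of them yield a barrier of 17.3 kcal/mol in electronic energy above the separated molecules at M06-2X/def2-TZVP//B3LYP-D3(BJ)/def2-SVP in the gas phase. For the two sides they yield a reaction energy of -1.1 kcal/mol in electronic energy between the separate, relaxed molecules of the two sides at M06-2X/def2-TZVP//B3LYP-D3(BJ)/def2-SVP in the gas phase. Set against B3LYP-D3(BJ)/def2-SVP, M06-2X/def2-TZVP//B3LYP-D3(BJ)/def2-SVP raises the barrier, counted from the separated molecules, by 3.5 kcal/mol; both barriers are in electronic energy in the gas phase.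

The second has a barrier of 13.8 kcal/mol in electronic energy above the separated molecules at PBE0-D3(BJ)/def2-TZVP//B3LYP-D3(BJ)/def2-SVP in the gas phase. The two sides stand at a reaction energy of -4.9 kcal/mol in electronic energy between the separate, relaxed molecules of the two sides at PBE0-D3(BJ)/def2-TZVP//B3LYP-D3(BJ)/def2-SVP in the gas phase. Set against B3LYP-D3(BJ)/def2-SVP, PBE0-D3(BJ)/def2-TZVP//B3LYP-D3(BJ)/def2-SVP moves the barrier, counted from the separated molecules, by 0.0 kcal/mol: the two values count as about the same; both barriers are in electronic energy in the gas phase.

Single points at the third yield a barrier of 19.6 kcal/mol in electronic energy above the separated molecules at ωB97X-D/def2-TZVP//B3LYP-D3(BJ)/def2-SVP in the gas phase. For the two sides the calculation has a reaction energy of -0.9 kcal/mol in electronic energy between the separate, relaxed molecules of the two sides at ωB97X-D/def2-TZVP//B3LYP-D3(BJ)/def2-SVP in the gas phase. Set against B3LYP-D3(BJ)/def2-SVP, ωB97X-D/def2-TZVP//B3LYP-D3(BJ)/def2-SVP raises the barrier, counted from the separated molecules, by 5.8 kcal/mol; both barriers are in electronic energy in the gas phase.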